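How far apart do two kinds of calculation put the barrier of this sultine's loss of sulfur dioxide, and what should I allow for on a next step of its class?

A good question, and the drawing is the place to begin: `O=[S@:9]1[CH2:4][C:6](c2c(F)c(F)c(F)c(F)c2F)=[CH:3][CH2:2][O:1]1>>O=[S:9]=[O:1].Fc1c(F)c(F)c([C:6](=[CH2:4])[CH:3]=[CH2:2])c(F)c1F`. As drawn, from left to right, this step is a retro-hetero-Diels-Alder loss of sulfur dioxide from a sultine to a diene. Now read the groups off the reactant, `O=[S@:9]1[CH2:4][C:6](c2c(F)c(F)c(F)c(F)c2F)=[CH:3][CH2:2][O:1]1`. Its ring has six members: S9, O1, C2, C3, C6 and C4. S9 bears an oxygen outside the ring, joined by a double bond, and it is drawn with a defined configuration; its two ring neighbours are O1 and C4. C4 is a methylene carbon lying between S9 and C6. C2 is a second methylene carbon, lying between O1 and C3. C6 carries the pentafluorophenyl group, whose ring has a fluorine on each of its five free carbons, and C6 is joined to C3 by the one carbon-carbon double bond of the sultine ring. C3 bears a single hydrogen.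

Now the changes. Two bonds break, C4-S9 and C2-O1. O1-S9 rises to a double bond, which leaves S9 with two double-bonded oxygens in sulfur dioxide, `O=S=O`. Among the four carbons, C4-C6 rises to a double bond, C3-C2 rises to a double bond, and C6-C3 drops to a single bond. That gives the diene `[CH2:2]=[CH:3][C:6](=[CH2:4])c1c(F)c(F)c(F)c(F)c1F`, in which C4 and C2 are terminal methylene ends and C6 bears the pentafluorophenyl group. At the saddle point the reacting atoms form a ring of six atoms, and the shape is exo.

Geometries from B3LYP-D3(BJ)/def2-SVP; on them electronic energies in the gas phase, barriers from the reactant at its lowest located minimum. At B3LYP-D3(BJ)/def2-SVP this step's barrier is 22.1 kcal/mol, at B3LYP-D3(BJ)/def2-TZVP 17.2 kcal/mol: a move by -4.9 kcal/mol. The 78 steps of its class computed alike show -4.6 kcal/mol in the median for that change, eight of ten between -5.3 kcal/mol and -3.2 kcal/mol: this step lies inside that span. In eight of ten or more of these steps the class's median, added to the barrier at B3LYP-D3(BJ)/def2-SVP, gave the barrier at B3LYP-D3(BJ)/def2-TZVP to within 1.4 kcal/mol: on a next step of the class computed alike allow for that much. For this step the sum is 17.5 kcal/mol and the barrier at B3LYP-D3(BJ)/def2-TZVP 17.2 kcal/mol: 0.3 kcal/mol apart, within the allowance.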